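Consider the rearrangement `[H]/N=[CH:1]/[N:6]=[C:4]=[N:3]C>>[H]/N=[CH:1]/[N:3](C)[C:4]#[N:6]`, in which a single molecule turns into a single isomer. How high is the barrier, and which of the two bonds at C1, the one that breaks or the one that forms, is further along at the transition state? The convention for the answer is this: the level is B3LYP-D3/TZVP in the gas phase and the energies are given in electronic energy, unless something else is named; a barrier is counted from the reactant as the data set optimised it on its own. The saddle point and the energies, at B3LYP-D3/TZVP, come from the RGD1 data set, which assigned the saddle point to this reaction with a trained classifier and reports no path followed from it at a DFT level; ours, on the data set's geometries, are the bond orders and charges, at B3LYP-D3(BJ)/def2-SVP. The data set lists this step in the opposite direction: the side told here as the reactant is the one that it lists as the product, and the barrier told here is counted from the data set's own energies of the saddle point and of that side.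

What has to be known first? Which bonds change. In the reactant `[H]/N=[CH:1]/[N:6]=[C:4]=[N:3]C`, C1 is the carbon that bears one hydrogen and is doubly bonded to an outer nitrogen with its own hydrogen. C1 is also bonded to N6, and N6 is one of the two nitrogens on the cumulated carbon C4. The other is N3, which carries the methyl group. In the product `[H]/N=[CH:1]/[N:3](C)[C:4]#[N:6]`, C1 sits on N3 beside the methyl group, and N6 has only C4 as a neighbour. So C1-N6 breaks and N3-C1 forms. As drawn, N3-C4 drops to a single bond, while the bond between C4 and N6 becomes the triple bond of a cyano group.

What kind of transition state does that demand? C1 has to be within reach of both nitrogens, and these are joined through C4, so the reacting atoms C1, N6, C4 and N3 make a ring of four.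

What would one say about it from the structures alone? The forecaster reasoned that the unsaturated C1 could take up the lone pair of N3 while the electrons of the breaking bond went into the cumulated system. The forecaster thought that the methyl group would help N3 as a nucleophile. It reasoned that the small ring, the bending at C4 and the limited accepting power of C1 would nonetheless make the step costly. For the geometry the forecaster expected two long partial bonds of roughly equal length, and it expected the breaking one to be the longer of the pair because the attack by N3 should be advanced when N6 lets go.

How high is the climb? The calculation gives a 65.4 kcal/mol barrier in electronic energy at B3LYP-D3/TZVP in the gas phase (above the reactant as the data set optimised it on its own). On the barrier: the blind forecast of 40.0 kcal/mol for the barrier in electronic energy at B3LYP-D3/TZVP in the gas phase (above the reactant as the data set optimised it on its own) was 25.4 kcal/mol too low.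

How do the two sides stand to each other? The calculation gives a reaction energy in electronic energy at B3LYP-D3/TZVP in the gas phase (between the molecules of the two sides, each as the data set optimised it on its own) that comes to -2.7 kcal/mol. For the way back it gives a 68.0 kcal/mol reverse barrier in electronic energy at B3LYP-D3/TZVP in the gas phase (above the product as the data set optimised it on its own).

How long are the two partial bonds in the four-membered ring? The calculated saddle point shows 2.27 Å for C1-N6 and 2.23 Å for N3-C1 at the transition state. On the breaking bond: the forecast of 2.02 Å for C1-N6 was 0.25 Å too short. On the forming bond: the forecast of 1.92 Å for N3-C1 was 0.31 Å too short.

Lengths alone do not say how much bonding is present, so what do the bond orders say? A word on the scheme: the charges are IAO charges and the bond orders are of Wiberg's kind, in the IAO basis, at B3LYP-D3(BJ)/def2-SVP on the data set's geometries. The calculation finds a C1-N6 bond order of 0.19 at the transition state and an N3-C1 bond order of 0.22. What of the two bonds at C4 within the ring? There the calculation gives an N3-C4 bond order of 1.42 and a C4-N6 bond order of 2.27.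

How far has each bond at C1 come, set against its values in the reactant and in the product? On the shares: C1-N6 has made 84% of its change in bond order at the transition state, and N3-C1 has made 17% of its change in bond order. The attack by N3 is thus less advanced, as N6 lets go, than the forecaster expected. On the comparison that the problem asks for: at the transition state, N3-C1 is less advanced than C1-N6.

How is the charge spread over the three atoms involved? The calculation shows C1 with a charge of 0.22 e at the transition state, N3 with a charge of -0.39 e and N6 with a charge of -0.41 e.

Answer: a barrier of 65.4 kcal/mol in electronic energy at B3LYP-D3/TZVP in the gas phase (above the reactant as the data set optimised it on its own); C1-N6 further along than N3-C1 at the transition state.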